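The bonds that have to be made and broken can be read from the labels of the reaction `FC(F)(F)[C:7]1=[C:9](C(F)(F)F)[C@:5]2(c3ccccc3Cl)O[C@H:4]1[CH:3]=[CH:2]2>>FC(F)(F)[C:7]#[C:9]C(F)(F)F.Clc1ccccc1-[c:5]1o[cH:4][cH:3][cH:2]1`. Two bonds break, C5-C9 and C4-C7, and no pair of atoms that is unbonded in the reactant is bonded in the products. The reactant is bicyclic: C4 and C5 are linked by the oxygen atom, by the C2-C3 double bond and by the C7-C9 double bond. C5 carries the chlorophenyl group, and C7 and C9 each carry a trifluoromethyl group. Once C5-C9 and C4-C7 are gone, C7 and C9 leave as the alkyne, where C7-C9 is a triple bond. The oxygen atom stays on C4 and C5, and with C2 and C3 these atoms make up the five-membered ring of the furan. In that ring, C5-C2 rises to a double bond, as does C3-C4, and C2-C3 drops to a single bond.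

The step drawn here, read from left to right, is a retro-Diels-Alder loss of an alkyne from a 7-oxanorbornadiene to a furan.

The saddle point of this step and the minima on both sides were optimised at B3LYP-D3(BJ)/def2-SVP in the gas phase; every other level named below is a single point on those structures. How high does this saddle point stand above the reactant? How far apart do the barriers of the different levels lie? And what does each level give for the energy of the whole step?

Barriers are counted from the reactant at its lowest located minimum; unless something else is named they are given in electronic energy, in the gas phase, at B3LYP-D3(BJ)/def2-SVP. The level of the optimisation itself gives the step a 30.8 kcal/mol barrier in electronic energy above the reactant at its lowest located minimum at B3LYP-D3(BJ)/def2-SVP in the gas phase. The first of the single points assigns this saddle point a 30.4 kcal/mol barrier in electronic energy above the reactant at its lowest located minimum at B3LYP/def2-SVP//B3LYP-D3(BJ)/def2-SVP in the gas phase. The second assigns it a 36.3 kcal/mol barrier in electronic energy above the reactant at its lowest located minimum at M06-2X/6-31G(d)//B3LYP-D3(BJ)/def2-SVP in the gas phase. The third carries a 34.2 kcal/mol barrier in electronic energy above the reactant at its lowest located minimum at PBE0-D3(BJ)/def2-TZVP//B3LYP-D3(BJ)/def2-SVP in the gas phase. The fourth carries a 37.3 kcal/mol barrier in electronic energy above the reactant at its lowest located minimum at ωB97M-V/def2-TZVP//B3LYP-D3(BJ)/def2-SVP in the gas phase.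

Now the energy of the whole step, from the bicyclic reactant to the alkyne and the furan, in the same order of levels. The level of the optimisation has a 20.4 kcal/mol reaction energy in electronic energy between the separate, relaxed molecules of the two sides at B3LYP-D3(BJ)/def2-SVP in the gas phase. The first single point yields an 8.7 kcal/mol reaction energy in electronic energy between the separate, relaxed molecules of the two sides at B3LYP/def2-SVP//B3LYP-D3(BJ)/def2-SVP in the gas phase. The second yields a 24.3 kcal/mol reaction energy in electronic energy between the separate, relaxed molecules of the two sides at M06-2X/6-31G(d)//B3LYP-D3(BJ)/def2-SVP in the gas phase. The third yields a 22.3 kcal/mol reaction energy in electronic energy between the separate, relaxed molecules of the two sides at PBE0-D3(BJ)/def2-TZVP//B3LYP-D3(BJ)/def2-SVP in the gas phase. The fourth yields a 24.0 kcal/mol reaction energy in electronic energy between the separate, relaxed molecules of the two sides at ωB97M-V/def2-TZVP//B3LYP-D3(BJ)/def2-SVP in the gas phase.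

What remains is how far the barrier of each single point stands from that of the geometry's own level, taken in the same order. For the first single point, going from B3LYP-D3(BJ)/def2-SVP to B3LYP/def2-SVP//B3LYP-D3(BJ)/def2-SVP, in electronic energy in the gas phase, moves the barrier, counted from the reactant at its lowest located minimum, by 0.4 kcal/mol, which counts as about the same. For the second, going from B3LYP-D3(BJ)/def2-SVP to M06-2X/6-31G(d)//B3LYP-D3(BJ)/def2-SVP, in electronic energy in the gas phase, raises the barrier, counted from the reactant at its lowest located minimum, by 5.5 kcal/mol. For the third, going from B3LYP-D3(BJ)/def2-SVP to PBE0-D3(BJ)/def2-TZVP//B3LYP-D3(BJ)/def2-SVP, in electronic energy in the gas phase, raises the barrier, counted from the reactant at its lowest located minimum, by 3.4 kcal/mol. For the fourth, going from B3LYP-D3(BJ)/def2-SVP to ωB97M-V/def2-TZVP//B3LYP-D3(BJ)/def2-SVP, in electronic energy in the gas phase, raises the barrier, counted from the reactant at its lowest located minimum, by 6.5 kcal/mol.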